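The reactant `[CH:8]1=[N:7][CH2:9]CCO1` is a six-membered ring. It holds one oxygen and one nitrogen, both bonded to the same carbon, C8. N7 is drawn with a double bond to C8 and a single bond to C9, a ring methylene carbon that carries H9. With its labels the reactant is `C1C[CH2:9][N:7]=[CH:8]O1`.

Which bonds must change? In the product `C1C[CH-:9][NH:7][CH:8]=[O+]1` the former H9 sits on N7. N7-H9 forms and C9-H9 breaks. C9 is drawn with a negative formal charge and the ring oxygen with a positive one. C9, H9 and N7 are the three reacting atoms, and in the transition state they form a ring of three.

What would one expect from the structures alone? The forecaster reasoned that a hydrogen crossing between two neighbouring atoms would pass through a tight triangle in which neither its old bond nor its new bond would be well developed. It reasoned, mistakenly, that the carbon-hydrogen bond to be given up would be an ordinary, unactivated one; that bond is in fact α to the nitrogen and aza-allylic. The product, with its separated charges, was expected to lie well above the neutral ring, so a costly barrier was expected. The forecaster argued that such a climb would place the transition state late, close to the product. The forecaster inferred that the loss of C9-H9 would run ahead of the making of N7-H9. No intermediate was expected, so the hydrogen should move in a single motion over a single barrier.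

Two conventions are needed for the walk along the path. On the energies: unless something else is named, an energy here is an electronic energy at B3LYP-D3(BJ)/def2-SVP in the gas phase, and a barrier is counted from the minimum at the reactant end of the path. On the bonds and atoms: the charges are IAO charges and the bond orders are of Wiberg's kind, in the IAO basis.

Where does the hydrogen stand on the way up? The thing to look at is its distance to each of its two partners. 22% into the stretch of the path in which the bonds change, the electronic energy at B3LYP-D3(BJ)/def2-SVP in the gas phase stands at 49.2 kcal/mol above the minimum at the reactant end of the path; N7-H9 is 1.41 Å long (bond order 0.13), C9-H9 is 1.22 Å long (0.77).

How high is the top? The calculation gives a 74.0 kcal/mol barrier in electronic energy above the minimum at the reactant end of the path at B3LYP-D3(BJ)/def2-SVP in the gas phase. On the same geometry it gives a 78.9 kcal/mol barrier in electronic energy above the minimum at the reactant end of the path at ωB97M-V/def2-TZVP//B3LYP-D3(BJ)/def2-SVP in the gas phase. On the height, the blind forecast of 60.0 kcal/mol for the barrier in electronic energy above the minimum at the reactant end of the path at B3LYP-D3(BJ)/def2-SVP in the gas phase came out 14.0 kcal/mol too low.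

Where along the path does this top lie? The calculation says that the transition state lies at 63% of the stretch of the path in which the bonds change. On its position, the blind forecast that the transition state would be late holds: judged by how far the bond changes have come, the transition state is late.

How do the two bonds to H9 compare on the way? In the calculation C9-H9 reaches half of its change at 50% of the stretch of the path in which the bonds change, and N7-H9 reaches half of its change at 53% of that stretch. At the top itself, C9-H9 and N7-H9 are about equally far along at the transition state. On the sequence, the blind forecast that C9-H9 would change before N7-H9 along the path stays open: the calculation does not settle it.

What does the molecule look like beyond the top? Again the two distances from H9 are the thing to watch, now with the hydrogen on the nitrogen side. 77% into the stretch of the path in which the bonds change, the electronic energy at B3LYP-D3(BJ)/def2-SVP in the gas phase stands at 71.8 kcal/mol above the minimum at the reactant end of the path; N7-H9 is 1.08 Å long (bond order 0.71), C9-H9 is 1.58 Å long (0.16).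

Does the path hold anything besides this single crossing? On its shape, the blind forecast that the path would run in one stage holds: the path has a single stage.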